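In `O=[CH:4][CH2:6][C@H:1]1C[NH:9]1>>O=[CH:4][NH:9]C[CH:1]=[CH2:6]`, C4-N9 forms, C4-C6 breaks and C1-N9 breaks. A class here gathers steps in which the same bonds change; in this step a carbon-nitrogen bond forms, a carbon-carbon bond breaks, a carbon-nitrogen bond breaks and a carbon-carbon single bond becomes a double bond; its fellow members are steps that start from one molecule, from two public data sets, recomputed here. Of a structure only the changing bonds, and which of them have an atom in common, decide on membership; 10 non-hydrogen atoms is the largest member's size.

What surrounds these atoms in the reactant? Its three-membered ring consists of C1, N9 and one unlabelled methylene carbon. N9 is a ring nitrogen with one hydrogen. C1 carries one hydrogen and is the one stereocentre of the molecule as drawn. Outside the ring, C1 bears C6, a methylene carbon, and C6 bears C4, the carbon of an aldehyde group.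

How are the reacting atoms linked? In the reactant they lie in an open sequence, C4 on C6, C6 on C1, C1 on N9, and the new bond from C4 to N9 joins the two ends of that sequence. At the saddle point the reacting atoms C4, C6, C1 and N9 form a ring of four atoms.

What is new in the product? The product, `[CH2:6]=[CH:1]C[NH:9][CH:4]=O`, is an open chain with a formamide group, in which C4 is bonded to N9, and a terminal alkene. C6-C1 rises to a double bond, with C6 as its methylene end. C1 now bears the former ring methylene carbon as its single carbon neighbour besides C6 and is a stereocentre no longer.

Electronic energies in the gas phase, barriers from the minimum at the reactant end of the path; both levels on geometries from B3LYP-D3(BJ)/def2-SVP. Between M06-2X/def2-TZVP and ωB97M-V/def2-TZVP this step's barrier moves by -1.5 kcal/mol: from 51.6 kcal/mol to 50.1 kcal/mol. Eight of ten of the 419 steps of its class computed alike show a move between -1.2 kcal/mol and +1.2 kcal/mol, with a median of +0.1 kcal/mol: this step lies under the lower end of that span. A small median move, +0.1 kcal/mol: the allowance is what to mind; for a next step computed alike expect the barrier at ωB97M-V/def2-TZVP within 1.3 kcal/mol of its barrier at M06-2X/def2-TZVP plus the class's median: in the class itself that held for eight of ten or more of the steps. Taken as it is, this step's barrier at M06-2X/def2-TZVP misses the one at ωB97M-V/def2-TZVP by 1.5 kcal/mol; with the median added the sum reads 51.7 kcal/mol and misses by 1.6 kcal/mol: outside the allowance; here the barrier at M06-2X/def2-TZVP taken as it is lies nearer than the sum. This step is itself among the 419 steps counted.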